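Before any energy comes in, what can the drawings tell us? The vinyl member is `C=C/[CH:1]=[N+:7](/C)[O-:5].O=[N+]([O-])[C:6]1=[CH:4]CCC1>>C=C[C@@H:1]1[N:7](C)[O:5][C@@:6]2([N+](=O)[O-])CCC[C@@H:4]12`, and the acetyl member is `CC(=O)/[CH:1]=[N+:7](/C)[O-:5].O=[N+]([O-])[C:6]1=[CH:4]CCC1>>CC(=O)[C@@H:1]1[N:7](C)[O:5][C@@:6]2([N+](=O)[O-])CCC[C@@H:4]12`. The two differ only in the group on C1, as `C=C/[CH:1]=[N+:7](/C)[O-:5]` and `CC(=O)/[CH:1]=[N+:7](/C)[O-:5]` show, and both meet the same `O=[N+]([O-])[C:6]1=[CH:4]CCC1`. C1 is an atom that gains a bond: C1-C4 forms there. The nitro group stands on C6, where O5-C6 forms in the same step. C1, N7, O5, C6 and C4 end up in one ring of five atoms. The change therefore sits directly on a reacting atom.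

What should a group in that position do? The forecaster reasoned that the barrier would depend mainly on how readily the nitrone gives electron density to the alkene. It thought the acetyl group would pull density out of the nitrone and make the bond to C4 harder to form. It judged that the vinyl group would act as a mild donor and push the other way. It reasoned that the acetyl group would give up conjugation at C1 at some cost. The forecaster expected the vinyl member to have the lower barrier, and it guessed a definite gap to the acetyl member.

Unless something else is named, an energy here is an electronic energy at ωB97M-V/def2-TZVP on geometries from B3LYP-D3(BJ)/def2-SVP in the gas phase and a barrier is counted from the separated molecules. The blind forecast that the vinyl member would have the lower barrier does not hold: the barrier in electronic energy above the separated molecules at ωB97M-V/def2-TZVP//B3LYP-D3(BJ)/def2-SVP in the gas phase for the acetyl member, 13.0 kcal/mol, is lower than that for the vinyl member, 15.5 kcal/mol. On the size of the gap, the blind forecast of 2.5 kcal/mol for the gap by which the vinyl member would lie below the other, both barriers taken in electronic energy above the separated molecules at ωB97M-V/def2-TZVP//B3LYP-D3(BJ)/def2-SVP in the gas phase, came out 5.0 kcal/mol too large. Put as one difference between the members, the barrier in electronic energy above the separated molecules at ωB97M-V/def2-TZVP//B3LYP-D3(BJ)/def2-SVP in the gas phase of the acetyl member lies 2.5 kcal/mol below that of the vinyl member.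

What has to be known next is how far each forming bond has come in each transition state. Charges are IAO charges and bond orders are Wiberg bond orders in the IAO basis, at B3LYP-D3(BJ)/def2-SVP. The varied group stands on C1. The bond to ask about is C1-C4. The two members are about the same in the share of its change in bond order that C1-C4 has made, the charge on O5 and the charge on C6, all at the transition state.

How far has O5-C6 come, the bond that forms at the carbon bearing the nitro group? O5-C6 has covered 32% of the way to its product bond order at the transition state of the vinyl member, and O5-C6 has covered 27% of the way to its product bond order at the transition state of the acetyl member. Within each member, which bond is further along? At the transition state of the vinyl member, C1-C4 is further along than O5-C6, and at the transition state of the acetyl member, C1-C4 is further along than O5-C6.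

Do the two ends of C1-C4 carry the same charge in both members? At the atom that bears the varied group, the charge on C1 at the transition state of the acetyl member, -0.10 e, is more negative than that at the transition state of the vinyl member, -0.03 e. At the other end of that bond, the charge on C4 at the transition state of the vinyl member, -0.16 e, is more negative than that at the transition state of the acetyl member, -0.13 e.

Where does each step end? The reaction energy in electronic energy between the separate, relaxed molecules of the two sides at ωB97M-V/def2-TZVP//B3LYP-D3(BJ)/def2-SVP in the gas phase for the acetyl member, -40.1 kcal/mol, is lower than that for the vinyl member, -38.3 kcal/mol.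

And how far does the barrier hang on the level of theory? The barrier in electronic energy above the separated molecules at B3LYP-D3(BJ)/def2-SVP in the gas phase for the acetyl member, 6.8 kcal/mol, is lower than that for the vinyl member, 9.9 kcal/mol.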